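What is the barrier of this step in two kinds of calculation, and what do I allow for on a next step of its class?

Start with what sits at the atoms that react in `COC(=O)[C:6]([CH2:7][CH2:9][CH:5]=[CH2:8])=[CH2:1]>>COC(=O)[C:6](=[CH2:7])[CH2:1][CH2:8][CH:5]=[CH2:9]`: the methyl ester group stands on C6, and every other reacting atom, C1, C7, C9, C5 and C8, bears only hydrogens beyond its carbon neighbours.

The step drawn here, read from left to right, is a Cope rearrangement.

Now walk along the reactant. C6 is doubly bonded to the terminal methylene carbon C1 and singly bonded to C7. C7 and C9 are two methylene groups in a chain, and C9 is attached to C5, which bears one hydrogen and is doubly bonded to the terminal methylene carbon C8. The molecule therefore has two carbon-carbon double bonds, C6-C1 and C8-C5, and the C9-C7 bond lies in the chain that connects them. One double bond carries the ester group; the other carries hydrogens alone.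

Six atoms take part, and at the saddle point they form a ring in a boat shape. The C8-C1 bond forms, joining the two terminal methylene carbons. The C9-C7 bond breaks. C6-C1 drops to a single bond and C7-C6 rises to a double bond. C8-C5 drops to a single bond and C5-C9 rises to a double bond. The ester group keeps all its bonds as drawn.

In the product, C1 and C8 are the chain methylene groups, C7 is the terminal methylene carbon on C6, and C9 is the terminal methylene carbon on C5. Erase the labels and the product is drawn exactly as the reactant.

The geometries come from B3LYP-D3(BJ)/def2-SVP; the barriers, electronic energies in the gas phase, count from the reactant at its lowest located minimum.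

41.1 kcal/mol at B3LYP/def2-SVP, 38.3 kcal/mol at B3LYP-D3(BJ)/def2-SVP: this step's barrier moves by -2.8 kcal/mol between the two.

Of its class 506 steps are computed alike: for them that move has a median of -2.6 kcal/mol, and eight of ten lie between -5.0 kcal/mol and -1.6 kcal/mol: this step lies inside that span.

Add the class's median to a barrier at B3LYP/def2-SVP: in eight of ten or more of these steps the sum lay within 2.4 kcal/mol of the barrier at B3LYP-D3(BJ)/def2-SVP; on a next step of the class allow for as much.

Held against this step: the sum, 38.5 kcal/mol, lies 0.2 kcal/mol from the barrier at B3LYP-D3(BJ)/def2-SVP, 38.3 kcal/mol: inside the allowance.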